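`N#Cc1ccc(-[n:6]2[n:1][c:9](-c3ccccc3)[o:7][c:3]2=O)cc1`

A phenyl group sits on C9, and a second benzene ring, carrying a cyano group para to its point of attachment, sits on N6, in the reaction `N#Cc1ccc(-[n:6]2[n:1][c:9](-c3ccccc3)[o:7][c:3]2=O)cc1>>N#Cc1ccc([N-:6][N+:1]#[C:9]c2ccccc2)cc1.O=[C:3]=[O:7]`. The step drawn here, read from left to right, is a loss of carbon dioxide from a 1,3,4-oxadiazol-2(3H)-one to a nitrile imine. The reactant `N#Cc1ccc(-[n:6]2[n:1][c:9](-c3ccccc3)[o:7][c:3]2=O)cc1` is a single molecule built around a five-membered ring, whose atoms run N6, N1, C9, O7, C3 and back to N6. The ring thus holds two adjacent nitrogens, one oxygen and two carbons. N6 is bonded to N1, to C3 and to the cyanophenyl group, and it bears no hydrogen. N1 carries no substituent: its two bonds as drawn are a single bond to N6 and a double bond to C9. C9 stands between N1 and O7 and bears the phenyl group. C3 stands between O7 and N6 and bears an exocyclic oxygen through a double bond. The cyano group and both benzene rings lie outside the reacting ring, and none of their bonds changes in this step. Two ring bonds break, C9-O7 and N6-C3. These two bonds share no atom, so the ring falls into two pieces, one holding C3 and O7, the other holding N6, N1 and C9. In the first piece, C3-O7 rises to a double bond, and C3 with its exocyclic oxygen and O7 makes up carbon dioxide, `O=C=O`. In the second piece, `N#Cc1ccc([N-:6][N+:1]#[C:9]c2ccccc2)cc1`, C9-N1 rises to a triple bond, C9 keeps the phenyl group, N1 bears a formal positive charge, and N6 bears a formal negative charge beside its cyanophenyl group. In this class one molecule passes through the saddle point; level, geometries and harmonic frequencies: B3LYP-D3(BJ)/def2-SVP, gas phase; both barriers count from the reactant at its lowest located minimum. Added here is the change in zero-point energy, the energy that a molecule's vibrations keep even at absolute zero. In electronic energy 52.5 kcal/mol, with zero-point energy 49.3 kcal/mol: this reaction's correction comes to -3.2 kcal/mol. 83 reactions counted for the class: a median correction of -3.3 kcal/mol, four in five between -3.6 kcal/mol and -3.0 kcal/mol. Among these reactions a correction of -3.3 kcal/mol brought the electronic barrier to the one with zero-point energy, within a margin of 0.3 kcal/mol, in at least four cases in five. 52.5 kcal/mol less 3.3 kcal/mol leaves 49.2 kcal/mol; computed: 49.3 kcal/mol; the gap, 0.1 kcal/mol, lies inside the margin.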